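Question: for the rearrangement `C[C:4](=[CH2:7])[O:3][CH2:2]/[CH:5]=[CH:6]/C1OCCO1>>C[C:4]([CH2:7][C@@H:6](C1OCCO1)[CH:5]=[CH2:2])=[O:3]`, how high is the barrier, how long are the two changing sigma bonds at the saddle point, and where along the path does the saddle point lie?

On seeing the structures, the forecaster thought of a sigmatropic shift of an allyl vinyl ether that would pass through no intermediate. The reactant `[CH2:7]=[C:4](C)[O:3][CH2:2]/[CH:5]=[CH:6]/C1OCCO1` carries an enol ether on one side of O3 and an allyl unit on the other. In the product `[CH2:2]=[CH:5][C@@H:6]([CH2:7][C:4](C)=[O:3])C1OCCO1` the oxygen has become a ketone oxygen and the allyl unit is attached through its other end. The drawn structures fix the bookkeeping. O3-C2 breaks. C7-C6 forms. C4-O3 rises to a double bond, and C2-C5 rises to a double bond. C7-C4 drops to a single bond, and C5-C6 drops to a single bond. The six reacting atoms O3, C4, C7, C6, C5 and C2 close a ring at the transition state, and its shape is a boat.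

For the barrier, the forecaster reasoned that the methyl group on C4 would stabilise positive character developing there, which should take a small amount off the climb. It reasoned that the dioxolane ring on C6 would pull electrons mildly and would take up room at the carbon that receives the new bond, so bond formation should be slowed. The forecaster judged that a boat would give up the stabilisation of a chair, and it thought that the acetal group would add nonbonded contacts with the ether fragment. The barrier was therefore expected to lie above that of a chair pathway.

For the geometry, the forecaster pictured a breaking carbon-oxygen bond that would be stretched beyond its normal length yet still interacting. The forming carbon-carbon bond was expected to be still long, and the forecaster thought that the acetal group would push it a little further out. Breaking and making were expected to be roughly balanced, so the saddle point should lie about midway along the path.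

Now the calculation, geometry before energy. The optimised structures have O3-C2 at 1.42 Å at the reactant end of the path, and the saddle point shows O3-C2 at 1.92 Å at the transition state. On this breaking bond, the forecast of 1.95 Å for O3-C2 was 0.03 Å too long, which counts as a hit. The other sigma bond is found as C7-C6 at 2.39 Å, on its way to C7-C6 at 1.54 Å at the product end of the path. The blind forecast of 2.25 Å for C7-C6 at the transition state was 0.14 Å too short, which counts as a hit.

How high is the climb to this geometry? As a convention, energies are given in electronic energy at ωB97M-V/def2-TZVP//B3LYP-D3(BJ)/def2-SVP in the gas phase, unless something else is named, and a barrier is counted from the minimum at the reactant end of the path. The boat saddle point stands on a 34.4 kcal/mol barrier in electronic energy above the minimum at the reactant end of the path at ωB97M-V/def2-TZVP//B3LYP-D3(BJ)/def2-SVP in the gas phase. Regarding that height, the blind forecast of 33.0 kcal/mol for the barrier in electronic energy above the minimum at the reactant end of the path at ωB97M-V/def2-TZVP//B3LYP-D3(BJ)/def2-SVP in the gas phase was 1.4 kcal/mol too low, which counts as a hit. Beyond the saddle point the ketone is reached with a -18.1 kcal/mol reaction energy in electronic energy between the minima at the two ends of the path at ωB97M-V/def2-TZVP//B3LYP-D3(BJ)/def2-SVP in the gas phase.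

What remains is how far the bonds have come at the saddle point. For this question, bond orders are Wiberg bond orders in the IAO basis and charges are IAO charges, at B3LYP-D3(BJ)/def2-SVP. The two sigma bonds carry a bond order of 0.43 for O3-C2 at the transition state and a bond order of 0.29 for C7-C6. Of the four pi-type bonds, those of the enol ether side show a bond order of 1.36 for C4-O3 and a bond order of 1.49 for C7-C4. The allyl side has a bond order of 1.39 for C2-C5 and a bond order of 1.51 for C5-C6. Expressed as progress, O3-C2 has covered 55% of the way to its product bond order, and C7-C6 has covered 29% of the way to its product bond order. Breaking thus runs ahead of making, whereas the forecaster had expected the two to be roughly balanced. In the calculation, the two forming and breaking bonds have made 42% of their change in bond order on average. As to the position on the path, the blind forecast that the transition state would be central holds: the transition state is central.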